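The forecaster could see the structures, the bonds that change, the level and the medium. The numbers of the calculation stayed hidden from it. I start where it started, with the drawing: `CCC[C:6]#[N+:8][S-:9].CC(C)(C)[C:4]#[CH:5]>>CCC[c:6]1[n:8][s:9][cH:5][c:4]1C(C)(C)C`. As drawn, from left to right, this step is a 1,3-dipolar cycloaddition of a nitrile sulfide to an alkyne. Partner A is `CCC[C:6]#[N+:8][S-:9]`, which bears C6, N8 and S9, and partner B is `[CH:5]#[C:4]C(C)(C)C`, which bears C4 and C5.

I read the atoms one at a time. C6 carries the propyl chain and is triple-bonded to N8. N8 carries S9. N8 bears a formal positive charge and S9 a formal negative one. C4 carries the tert-butyl group and is triple-bonded to C5, the terminal carbon. What must happen to this drawing? Each end of partner A must meet one carbon of partner B. The new bonds are C6-C4 and S9-C5. The ring of the product runs C6, N8, S9, C5, C4 and back to C6. The product holds a five-membered ring. The propyl chain and the tert-butyl group end up on neighbouring ring atoms. C5 keeps its hydrogen. I commit to that reading and move on.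

Now I retell the forecaster's reasoning. The forecaster reasoned that the addition should be strongly exothermic because an aromatic ring would form. It concluded that the transition state should sit early, with both new bonds still long. The forecaster thought that the propyl chain on C6 and the tert-butyl group on C4 should keep C6-C4 long. It reasoned that sulfur would make longer bonds than carbon, so S9-C5 should stay the longer of the two distances. The forecaster judged that a reactive, high-energy dipole should keep the intrinsic barrier down. It expected the two alkyl groups to add to that barrier.

I go to the calculation now, geometry first. How far apart do the reacting ends stand at the saddle point? The optimised structure has a C6-C4 distance of 2.44 Å at the transition state. The forecast of 2.30 Å for C6-C4 was 0.14 Å too short, which counts as a hit. The sulfur side comes next, with an S9-C5 distance of 2.63 Å. The forecast of 2.50 Å for S9-C5 was 0.13 Å too short, which counts as a hit. I set these beside the finished ring, which has a C6-C4 distance of 1.46 Å at the product end of the path and an S9-C5 distance of 1.72 Å.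

How far has each new bond come? I need a measure for that. By bond order is meant the Wiberg bond order in the IAO basis, by charge the IAO charge, at B3LYP-D3(BJ)/def2-SVP. The saddle point carries a C6-C4 bond order of 0.23 at the transition state and an S9-C5 bond order of 0.26. C6-C4 has made 19% of its change in bond order, and S9-C5 has made 21% of its change in bond order. On average the two forming bonds stand at 20% of their change in bond order. That brings me to the place of the saddle point on the path. The blind forecast that the transition state would be early holds: the saddle point is early.

I check the two drawn triple bonds as well. They show a C6-N8 bond order of 2.20 at the transition state and a C4-C5 bond order of 2.60. Along the path the bonds change in one stage.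

Does charge pass between the partners? Partner A has given up 0.06 e of charge at the transition state, and partner B has taken up 0.06 e of charge at the transition state. The sulfur end has a charge of -0.14 e on S9 at the reactant end of the path, and the saddle point has a charge of 0.04 e on S9 at the transition state.

Now the energies. The level is ωB97M-V/def2-TZVP//B3LYP-D3(BJ)/def2-SVP in the gas phase and the energies are given in electronic energy, unless something else is named; a barrier is counted from the separated molecules. How do the orbitals of the partners line up? Partner A has the HOMO of partner A at -5.7 eV at B3LYP-D3(BJ)/def2-SVP and the LUMO of partner A at -0.2 eV at B3LYP-D3(BJ)/def2-SVP. Partner B has the HOMO of partner B at -7.3 eV at B3LYP-D3(BJ)/def2-SVP and the LUMO of partner B at 1.3 eV at B3LYP-D3(BJ)/def2-SVP. The gap from the HOMO of partner A to the LUMO of partner B at B3LYP-D3(BJ)/def2-SVP, 7.0 eV, and the gap from the HOMO of partner B to the LUMO of partner A at B3LYP-D3(BJ)/def2-SVP, 7.1 eV, are about the same.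

The step as a whole comes with a reaction energy of -81.5 kcal/mol in electronic energy between the separate, relaxed molecules of the two sides at ωB97M-V/def2-TZVP//B3LYP-D3(BJ)/def2-SVP in the gas phase. Next I split the climb into its parts. The electronic distortion energy of partner B at B3LYP-D3(BJ)/def2-SVP in the gas phase, 12.4 kcal/mol, is smaller than that of partner A, 13.6 kcal/mol. The 13.6 kcal/mol of electronic energy to distort partner A, the 12.4 kcal/mol of electronic energy to distort partner B and the electronic interaction energy of -14.2 kcal/mol between them add up to the barrier of 11.8 kcal/mol in electronic energy above the separated molecules at B3LYP-D3(BJ)/def2-SVP in the gas phase.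

One height is left to settle. The calculation gives a 16.4 kcal/mol barrier in electronic energy above the separated molecules at ωB97M-V/def2-TZVP//B3LYP-D3(BJ)/def2-SVP in the gas phase. The blind forecast of 15.0 kcal/mol for the barrier in electronic energy above the separated molecules at ωB97M-V/def2-TZVP//B3LYP-D3(BJ)/def2-SVP in the gas phase was 1.4 kcal/mol too low, which counts as a hit.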